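The question is how this step runs along its path: which bonds change, where the transition state lies and how high the barrier stands. At the reactant end of the path stands `CC(=O)OCC[C:8](C)([CH3:6])[S@@:7](C)=[O:3]`. C8 carries two methyl groups, one of which is C6, as well as S7 and a two-carbon chain that leads through an oxygen atom to the carbonyl carbon of the ester group. H6 is one of the hydrogens on C6. S7 carries a methyl group of its own and is drawn with a double bond to O3.

The step as drawn is `CC(=O)OCC[C:8](C)([CH3:6])[S@@:7](C)=[O:3]>>CC(=O)OCC[C:8](C)=[CH2:6].C[S:7][OH:3]`. The step drawn here, read from left to right, is a sulfoxide syn elimination. Read from the drawing, H6-O3 forms, H6-C6 breaks and C8-S7 breaks. C6-C8 rises to a double bond, and S7-O3 drops to a single bond. The two products are `[CH2:6]=[C:8](C)CCOC(C)=O` and `C[S:7][OH:3]`; the second holds S7, O3 and H6.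

For all that follows, here the level is B3LYP-D3(BJ)/def2-SVP in the gas phase, energies are told in electronic energy and a barrier is measured from the minimum at the reactant end of the path, save where something else is named. Throughout, the bond orders are of Wiberg's kind, in the IAO basis. The path has a single stage. The atoms to watch are H6, on its way from C6 to O3, and the pair C8 and S7.

Where does the transition state lie on the path? 55% of the stretch of the path in which the bonds change lies before the transition state. How far have the bond changes come there? Judged by how far the bond changes have come at the transition state, 50% on average (under 40% early, over 60% late), the transition state is central; the per cent of the stretch says where it lies on the way, which is another measure. How do H6 and S7 stand at that point? Once 55% of the stretch of the path in which the bonds change lies behind, the electronic energy at B3LYP-D3(BJ)/def2-SVP in the gas phase has come to 21.0 kcal/mol above the minimum at the reactant end of the path; H6-O3 measures 1.30 Å (bond order 0.39), H6-C6 measures 1.31 Å (0.50), C8-S7 measures 2.51 Å (0.35). How high is the barrier? The climb comes out as a barrier that comes to 21.0 kcal/mol above the minimum at the reactant end of the path, in electronic energy at B3LYP-D3(BJ)/def2-SVP in the gas phase. Beside it stands a barrier that comes to 33.3 kcal/mol above the minimum at the reactant end of the path, in electronic energy at ωB97M-V/def2-TZVP//B3LYP-D3(BJ)/def2-SVP in the gas phase.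

Do H6-C6 and H6-O3 change together or one after the other? Along the path H6-C6 and H6-O3 change together. And how do these two bonds compare at the transition state? At the transition state, H6-C6 and H6-O3 are about equally far along. Where does each of the three drawn bonds reach its midpoint? H6-O3 is half changed at 56% of the stretch of the path in which the bonds change; H6-C6 is half changed at 55% of that stretch; C8-S7 is half changed at 52% of that stretch.

Beyond the transition state, the bonds to look at are again H6-O3, H6-C6 and C8-S7. Once 96% of the stretch of the path in which the bonds change lies behind, the electronic energy at B3LYP-D3(BJ)/def2-SVP in the gas phase has come to 7.1 kcal/mol above the minimum at the reactant end of the path; H6-O3 measures 0.99 Å (bond order 0.78), H6-C6 measures 1.88 Å (0.08), C8-S7 measures 2.86 Å (0.06). At 96% of that stretch the path is not yet at its end: the energy there lies 5.0 kcal/mol above the minimum at the product end of the path. The calculation arrives at a reaction energy that comes to 2.1 kcal/mol between the minima at the two ends of the path, in electronic energy at B3LYP-D3(BJ)/def2-SVP in the gas phase. The def2-SVP basis is too small for the bonds of oxidised sulfur. B3LYP-D3(BJ)/def2-SVP puts this step's reaction energy too low: on the same geometries ωB97M-V/def2-TZVP gives +10.0 kcal/mol.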